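`CO[C:7]1=[N:2][C@H:5](OC(C)=O)[CH2:3]1`

A: Start with the ring. C7 carries a methoxy group and is double-bonded to N2. C5, bonded to N2, carries an acetoxy group and one hydrogen. C3 is a methylene that links C5 and C7. The ring of the reactant has four atoms.

B: And where does it go?

A: The step is `CO[C:7]1=[N:2][C@H:5](OC(C)=O)[CH2:3]1>>CO[C:7](/[N:2]=[CH:5]\OC(C)=O)=[CH2:3]`. C3-C5 breaks. C3-C7 rises to a double bond, N2-C5 rises to a double bond, and C7-N2 drops to a single bond.

B: So N2 stays bonded to both C5 and C7, the methoxy group stays on C7, and the acetoxy group stays on C5. C3 becomes a methylene end on C7. Both sides hold the same atoms, then?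

A: Yes, one molecule goes to one molecule.

As drawn, from left to right, this step is a four-electron ring opening of a 1-azetine.

B: Where do the geometries come from?

A: The saddle point and the minima on both sides were optimised at B3LYP-D3(BJ)/def2-SVP. Every other level here is a single point on those geometries.

B: Two questions remain open from the drawing. How high is the saddle point above the ring, and how far does that number differ from level to level?

A: Take the differences before the barriers. Unless something else is named, an energy here is an electronic energy at B3LYP-D3(BJ)/def2-SVP in the gas phase, and a barrier is counted from the reactant at its lowest located minimum. Set against B3LYP-D3(BJ)/def2-SVP, M06-2X/def2-TZVP//B3LYP-D3(BJ)/def2-SVP raises the barrier, counted from the reactant at its lowest located minimum, by 4.8 kcal/mol, both in electronic energy in the gas phase.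

B: And the remaining level?

A: Set against B3LYP-D3(BJ)/def2-SVP, PBE0-D3(BJ)/def2-TZVP//B3LYP-D3(BJ)/def2-SVP raises the barrier, counted from the reactant at its lowest located minimum, by 3.5 kcal/mol, both in electronic energy in the gas phase.

B: What are the barriers themselves?

A: On the geometries optimised at B3LYP-D3(BJ)/def2-SVP, the saddle point's and those of the minima on both sides, the barrier in electronic energy above the reactant at its lowest located minimum in the gas phase comes to 40.4 kcal/mol at B3LYP-D3(BJ)/def2-SVP, 45.3 kcal/mol at M06-2X/def2-TZVP and 44.0 kcal/mol at PBE0-D3(BJ)/def2-TZVP.

B: And the two sides of the step, leaving the saddle point aside?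

A: For the ring and the open chain, the calculation gives a -0.1 kcal/mol reaction energy in electronic energy between the separate, relaxed molecules of the two sides at B3LYP-D3(BJ)/def2-SVP in the gas phase. Next comes a 5.0 kcal/mol reaction energy in electronic energy between the separate, relaxed molecules of the two sides at M06-2X/def2-TZVP//B3LYP-D3(BJ)/def2-SVP in the gas phase. The third figure is a 6.4 kcal/mol reaction energy in electronic energy between the separate, relaxed molecules of the two sides at PBE0-D3(BJ)/def2-TZVP//B3LYP-D3(BJ)/def2-SVP in the gas phase.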